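`C[N-:3][N+:7]#[C:5]c1ccccc1.CS[C:1]#[C:2]C`

I start with the bonds I have to make: C5-C1 and N3-C2, in `C[N-:3][N+:7]#[C:5]c1ccccc1.CS[C:1]#[C:2]C>>CS[c:1]1[c:5](-c2ccccc2)[n:7][n:3](C)[c:2]1C`. The step drawn here, read from left to right, is a 1,3-dipolar cycloaddition of a nitrile imine to an alkyne. Now I read the partners. C5 carries the phenyl ring, N3 carries a methyl group and the negative charge, and N7 stands between them with the positive charge. C1 and C2 share the triple bond; C1 carries the methylthio group and C2 a methyl group. The product ring has five atoms: C1, C2, N3, N7 and C5.

Two questions are open. How high is the saddle point on the way to that ring? And how many numbers can answer to the name of barrier for this one saddle point?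

I fix my reference before I quote any energy. Barriers are counted from the complex of the two partners; unless something else is named they are given in electronic energy, in the gas phase, at ωB97M-V/def2-TZVP//B3LYP-D3(BJ)/def2-SVP. On that footing, the calculation gives a 12.4 kcal/mol barrier in electronic energy above the complex of the two partners at ωB97M-V/def2-TZVP//B3LYP-D3(BJ)/def2-SVP in the gas phase.

Now I walk through the kinds of energy, one at a time. The next entry is a 12.5 kcal/mol barrier in electronic energy with zero-point energy above the complex of the two partners at ωB97M-V/def2-TZVP//B3LYP-D3(BJ)/def2-SVP in the gas phase. The enthalpy of activation is the enthalpy difference between the saddle point and the starting minimum, with the vibrational and thermal terms included. For this step I write down an 11.5 kcal/mol barrier in enthalpy above the complex of the two partners at ωB97M-V/def2-TZVP//B3LYP-D3(BJ)/def2-SVP in the gas phase. Free energy comes next, and I note a 15.0 kcal/mol barrier in free energy (harmonic, 1 atm) above the complex of the two partners at ωB97M-V/def2-TZVP//B3LYP-D3(BJ)/def2-SVP in the gas phase. Then I change the treatment of the low modes, and the entry is a 13.8 kcal/mol barrier in free energy (low modes after Grimme, 1 atm) above the complex of the two partners at ωB97M-V/def2-TZVP//B3LYP-D3(BJ)/def2-SVP in the gas phase. The standard state is the last switch. For the harmonic treatment I have a 15.0 kcal/mol barrier in free energy (harmonic, 1 M) above the complex of the two partners at ωB97M-V/def2-TZVP//B3LYP-D3(BJ)/def2-SVP in the gas phase. For the low-mode treatment I have a 13.8 kcal/mol barrier in free energy (low modes after Grimme, 1 M) above the complex of the two partners at ωB97M-V/def2-TZVP//B3LYP-D3(BJ)/def2-SVP in the gas phase.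

I turn to the method and keep the structures. With the saddle point and the minima on both sides kept as optimised at B3LYP-D3(BJ)/def2-SVP, the barrier in electronic energy above the complex of the two partners in the gas phase comes to 11.0 kcal/mol at B3LYP-D3(BJ)/def2-SVP, 13.2 kcal/mol at M06-2X/6-311+G(d,p), 12.5 kcal/mol at M06-2X/6-31G(d), 13.5 kcal/mol at ωB97X-D/def2-SVP and 12.4 kcal/mol at ωB97M-V/def2-TZVP. I take each shift on its own, measured against the level of the geometry. For the larger basis set of the M06-2X pair, in electronic energy in the gas phase, the change from B3LYP-D3(BJ)/def2-SVP to M06-2X/6-311+G(d,p)//B3LYP-D3(BJ)/def2-SVP raises the barrier, counted from the complex of the two partners, by 2.2 kcal/mol. For the other member of that pair, in electronic energy in the gas phase, the change from B3LYP-D3(BJ)/def2-SVP to M06-2X/6-31G(d)//B3LYP-D3(BJ)/def2-SVP raises the barrier, counted from the complex of the two partners, by 1.5 kcal/mol. One functional remains, and in electronic energy in the gas phase, the change from B3LYP-D3(BJ)/def2-SVP to ωB97X-D/def2-SVP//B3LYP-D3(BJ)/def2-SVP raises the barrier, counted from the complex of the two partners, by 2.5 kcal/mol.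

Where does the step lead? The step has a reaction energy in electronic energy between the minima at the two ends of the path at B3LYP-D3(BJ)/def2-SVP in the gas phase that comes to -104.8 kcal/mol. It also has a reaction energy in electronic energy between the minima at the two ends of the path at ωB97M-V/def2-TZVP//B3LYP-D3(BJ)/def2-SVP in the gas phase that comes to -108.7 kcal/mol.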